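What does this step do, atom by atom, and what can be said of its barrier?

Read the drawing for the groups on the reacting atoms: `C[N:9]=[C:10]=[N:4]c1ccoc1.C[C:1](=[O:3])[OH:8]>>C[NH:9]/[C:10](=[N:4]/c1ccoc1)[O:3][C:1](C)=[O:8]`. The step drawn here, read from left to right, is an addition of a carboxylic acid to a carbodiimide over a ring of six, giving the O-acylisourea.

In `C[N:9]=[C:10]=[N:4]c1ccoc1`, C10 is the central carbon, double-bonded to both N9 and N4 and carrying no hydrogen. N9 bears a methyl group. N4 bears a furan ring of five atoms, bound through a ring carbon that has no bond to the ring oxygen. In `C[C:1](=[O:3])[OH:8]`, acetic acid, C1 carries a methyl group, a double bond to O3 and a single bond to O8, and O8 bears H8. Two bonds form and one breaks: N9-H8 and C10-O3 form, and O8-H8 breaks. The oxygen that binds C10 is O3, the carbonyl oxygen of the acid. N9-C10 drops to a single bond, O3-C1 drops to a single bond, and C1-O8 rises to a double bond. In `C[NH:9]/[C:10](=[N:4]/c1ccoc1)[O:3][C:1](C)=[O:8]`, C10 is bonded to three heteroatoms, N4, N9 and O3, and O3 links C10 to C1, whose carbonyl oxygen is now O8.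

Nothing was optimised in a solvent model: the gas-phase geometries are kept, and the energy in such a model is computed on them as they are; barriers are heights above the separated molecules; the level is B3LYP-D3(BJ)/def2-SVP throughout, and the kind of energy is electronic. This step's barrier stands at 6.2 kcal/mol in a conductor-like polarizable continuum model of acetonitrile and at 7.1 kcal/mol in the SMD (solvation model based on density) continuum model of acetonitrile, and the shift is +0.9 kcal/mol. Across the 47 steps counted in this class, a median shift of +0.9 kcal/mol is found, and a span of +0.6 kcal/mol to +1.2 kcal/mol for eight of ten; this step, itself counted, lies within that span. Should a further step of the class come up, add 0.9 kcal/mol to the value in the conductor-like model of acetonitrile, and the result estimates that step's barrier in the SMD model of acetonitrile, in most cases within 0.3 kcal/mol (so far does the span reach from its median); what the margin covers is the shift's spread among the counted steps, not a model's error. For the step at hand, 6.2 kcal/mol plus 0.9 kcal/mol gives 7.1 kcal/mol, the very value computed in the SMD model of acetonitrile, to the tenth; had nothing been added, 0.9 kcal/mol would lie between the two.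

How often such an estimate holds was counted on some computed cases of the class; for further cases it may hold less often.

For steps of this kind the more reliable ωB97M-V/def2-TZVP puts the gas-phase barrier about 6 kcal/mol higher than B3LYP-D3(BJ)/def2-SVP does.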